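Which bonds change in the step `COC(=O)c1ccc([CH2:6][C:7]Cl)cc1>>COC(=O)c1ccc(/[CH:6]=[CH:7]/Cl)cc1`, and where does this step stand within its class? In the reactant, C6 is a methylene carbon bearing H6, another hydrogen, the benzene ring and C7. Its neighbour C7 is the carbene carbon, bonded to C6 and to chlorine and bearing no hydrogen. On the ring, a methyl ester group stands para to C6. As drawn, from left to right, this step is a 1,2-shift of hydrogen in a singlet carbene. The reactant is a neutral carbene with a side chain of two carbons on a methyl benzoate, and the product is an alkene with a side chain of the same two carbons. H6 passes from C6 to C7: the H6-C6 bond breaks and the new bond H6-C7 forms. C6-C7, a single bond in the reactant, rises to a double bond in the product. C6 has four bonded partners in the reactant and three in the product, namely the ring, one hydrogen and C7. C7 has two bonded partners in the reactant and three in the product, namely C6, chlorine and the former H6. As drawn, the ring on C6 and the chlorine on C7 stand on opposite sides of the C6-C7 double bond. By reaction energy is meant the difference between the reactant and the product, each at its lowest located minimum; one set of geometries, optimised at B3LYP-D3(BJ)/def2-SVP, serves both levels; electronic energies in the gas phase are used throughout. At B3LYP-D3(BJ)/def2-SVP this step's reaction energy is -64.3 kcal/mol; at ωB97M-V/def2-TZVP it is -60.1 kcal/mol; that is a shift of +4.2 kcal/mol. Within the class, over 117 counted steps, the shift has a median of +3.7 kcal/mol, eight of ten from +2.6 kcal/mol to +5.4 kcal/mol; this step, one of those counted, lies inside that span. As to a further step of the class, add 3.7 kcal/mol to its reaction energy at B3LYP-D3(BJ)/def2-SVP to estimate the one at ωB97M-V/def2-TZVP; 1.7 kcal/mol is the margin, that span's farthest reach from its median; it is the shift's spread that the margin measures: how near either level comes to the true value is another matter. This step by the rule: -64.3 kcal/mol plus 3.7 kcal/mol comes to -60.6 kcal/mol, where ωB97M-V/def2-TZVP gives -60.1 kcal/mol; the two values lie 0.5 kcal/mol apart, inside the margin.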